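Which bonds change in the step `C1C[C:2](=[O+:9][O-:1])C1.Fc1c(F)c(F)c(C[OH:7])c(F)c1F>>Fc1c(F)c(F)c(C[O:7][C:2]2([O:9][OH:1])CCC2)c(F)c1F`, how far has each come at the transition state, and how high is the barrier?

Two bonds have to form, C2-O7 and O1-H7, and one has to break, O7-H7. C2-O9 is drawn double on the left and single on the right, so it drops to a single bond. As drawn, from left to right, this step is an addition of the O-H bond of a single water or alcohol molecule across a carbonyl oxide, computed in the gas phase. Partner A is `[O-:1][O+:9]=[C:2]1CCC1`, which bears O1, C2 and O9, and partner B is `[OH:7]Cc1c(F)c(F)c(F)c(F)c1F`, which bears H7 and O7. Partner A carries a four-membered carbon ring. Its ring carbon C2 has a double bond to O9, which bears the formal positive charge, and O1, bonded to O9, bears the formal negative charge. In partner B, O7 holds H7 and a methylene group, and that methylene stands on a benzene ring with five fluorine atoms. H7 has to leave O7 for O1, and O7 has to attach to C2. In the product C2 holds O7, O9 and two ring carbons, and O9 carries O1, which ends in H7.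

Two questions are open. How far has H7 moved from O7 towards O1 at the saddle point, and how long is the contact between O7 and C2 there? Bond orders are Wiberg bond orders in the IAO basis and charges are IAO charges, at B3LYP-D3(BJ)/def2-SVP. The optimised saddle point has lengths of 2.05 Å for C2-O7 and 1.36 Å for O1-H7 and 1.12 Å for O7-H7 at the transition state. The path starts from an O7-H7 distance of 0.99 Å at the reactant end of the path. At its other end stand a C2-O7 distance of 1.40 Å at the product end of the path and an O1-H7 distance of 0.98 Å. In bond order, the saddle point has a C2-O7 bond order of 0.30 at the transition state, an O1-H7 bond order of 0.34 and an O7-H7 bond order of 0.55. Partner A's own carbon-oxygen bond shows a C2-O9 bond order of 1.36.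

How far has each bond come from its start? C2-O7 has covered 31% of the way to its product bond order, O1-H7 has covered 29% of the way to its product bond order, and O7-H7 has covered 27% of the way to its product bond order. Where does that place the saddle point between the two ends? The three forming and breaking bonds have made 29% of their change in bond order on average, and the saddle point is early. What do the two bonds to the moving hydrogen do? Along the path O1-H7 and O7-H7 change together, and O1-H7 and O7-H7 are about equally far along at the transition state. Does the path pause at an intermediate along the way? Along the path the bonds change in one stage.

Does either partner pass charge to the other at this point? The calculation assigns a net charge of 0.00 e on partner A at the transition state and a net charge of 0.00 e on partner B at the transition state.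

What does it cost to bend each partner into shape, and what comes back? The setting, unless another is named: electronic energy, ωB97M-V/def2-TZVP//B3LYP-D3(BJ)/def2-SVP, the gas phase, with a barrier measured from the complex of the two partners. For the bending, the electronic distortion energy of partner A at B3LYP-D3(BJ)/def2-SVP in the gas phase, 12.9 kcal/mol, and that of partner B, 12.0 kcal/mol, are about the same. Against that cost stands an electronic interaction energy of -39.0 kcal/mol between the two distorted partners at the transition state at B3LYP-D3(BJ)/def2-SVP in the gas phase.

How high is the barrier? One set of structures, the saddle point and the minima on both sides as optimised at B3LYP-D3(BJ)/def2-SVP, gives a barrier in electronic energy above the complex of the two partners in the gas phase of 10.7 kcal/mol at B3LYP-D3(BJ)/def2-SVP, 9.5 kcal/mol at PBE0-D3(BJ)/def2-TZVP, 13.1 kcal/mol at ωB97X-D/6-311+G(d,p), 12.7 kcal/mol at ωB97X-D/def2-TZVP and 9.6 kcal/mol at ωB97M-V/def2-TZVP.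

Where does the step end? It ends in `OOC1(OCc2c(F)c(F)c(F)c(F)c2F)CCC1`, with a reaction energy of -32.6 kcal/mol between the minima at the two ends of the path, in electronic energy at ωB97M-V/def2-TZVP//B3LYP-D3(BJ)/def2-SVP in the gas phase.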